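I write the step down: `N([C:2](=[O:6])[O:9][C:8](C)(C)[CH3:3])(c1ccc(cc1)[N+](=O)[O-])[C@@H](C1CCCCC1)CC(c1cccc(OC)c1)=O>>C1CCCCC1[C@H](N(c1ccc(cc1)[N+]([O-])=O)[C:2]([OH:6])=[O:9])CC(c1cc(ccc1)OC)=O.[CH2:3]=[C:8](C)C`. In kind, the step is a loss of isobutene from a tert-butyl carbamate. The forecaster thought at once of a polarised transition state.

I pause to read the drawing. C2 carries the nitrogen, O6 and O9. C8 is the tertiary carbon on O9. C3 is one of its methyl carbons, and H3 sits on C3. The nitrogen also bears a para-nitrophenyl group. O6-H3 forms. O9-C8 breaks. C3-H3 breaks. C2-O6 drops to a single bond. C2-O9 turns into a double bond. C8-C3 becomes a double bond.

Back to the forecaster. It reasoned that cleavage of O9-C8 would run ahead of proton transfer. The forecaster pictured an ion-pair-like structure with tert-butyl cation character at C8. It pictured a carbamate-like anion on C2 and its two oxygens. The cation should then give up a proton from C3 to O6. The forecaster expected O9-C8 to be very long at the saddle point and largely broken. It expected C3-H3 to be only moderately stretched and the proton to sit short of full transfer to O6.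

The barrier came next in its reasoning. The forecaster thought the para-nitrophenyl group would pull in two directions. It would make O6 less basic, and that should slow proton capture. It should also stabilise the developing negative charge. The forecaster judged that charge separation would dominate. That should lower the barrier slightly against a simple alkyl carbamate. The forecaster reasoned that the gas phase would give charge separation no support. It reasoned that little entropy would be lost, and that the free energy barrier should stay close to the enthalpy barrier.

Now I turn to the numbers. Coordinates and energies come from OrbMol v2, which is a neural network potential. The potential stands in for ωB97M-V/def2-TZVPD. A small network taught on like steps at the potential's target DFT level adjusted the electronic energies and left the geometries unchanged. The measure is gas-phase free energy (298 K, 1 atm, low modes treated after Grimme), from the reactant-side minimum.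

How high is the step? The computation finds a barrier of 34.9 kcal/mol. The blind forecast of 36.0 kcal/mol for the barrier turned out 1.1 kcal/mol too high. Next comes a reaction energy of 7.9 kcal/mol between the two end minima, the products lying together as one complex. A single initial conformer stands behind the barrier.

I go to the bonds. The bond orders are of Wiberg's kind, computed with GFN2-xTB. Around C2 the saddle point has C2-O6 with a bond order of 1.36 at the saddle point and C2-O9 with a bond order of 1.45. Between the alkene carbons I note C8-C3 with a bond order of 1.36.

Now the new bond. The saddle point carries O6-H3 with a bond order of 0.27. For its length I set down O6-H3 measuring 1.41 Å at the transition state and O6-H3 measuring 0.98 Å at the path's product end.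

On to the carbon-oxygen bond that breaks. I note O9-C8 with a bond order of 0.19 at the transition state. The optimised structures have O9-C8 of length 1.47 Å at the start of the path and O9-C8 measuring 2.21 Å at the saddle. The guess of 2.35 Å for O9-C8 turned out 0.14 Å too long.

One bond remains, and I note C3-H3 with a bond order of 0.55. Its two lengths are C3-H3 measuring 1.09 Å at the path's reactant end and C3-H3 measuring 1.25 Å in the transition structure. The forecast of 1.29 Å for C3-H3 was 0.04 Å too long. The correction enters the electronic energy only, and the thermal terms are the potential's own.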